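`C[C:5](C)=[N+:8]=[N-:4].CCC(=O)[C:2](C)=[CH2:7]`

What happens to the barrier of this ring closure when the group on C2 changes from propanoyl to (methoxycarbonyl)methyl?

Let us begin with what you can see in the drawing, `C[C:5](C)=[N+:8]=[N-:4].CCC(=O)[C:2](C)=[CH2:7]>>CCC(=O)[C@:2]1(C)[C:5](C)(C)[N:8]=[N:4][CH2:7]1`. The diazo compound `C[C:5](C)=[N+:8]=[N-:4]` carries two methyl groups on its carbon C5, and N4 is its end nitrogen. In the alkene `[CH2:7]=[C:2](C)C(=O)CC`, C2 bears a methyl group and the propanoyl group, with the carbonyl carbon bonded directly to C2, while C7 is a bare methylene end. In the other alkene, `[CH2:7]=[C:2](C)CC(=O)OC`, the (methoxycarbonyl)methyl group stands on C2, and a methylene carbon lies between C2 and the ester carbonyl. The varied group therefore sits on an atom that gains a bond. Two bonds form, C5-C2 and N4-C7, and a five-membered ring closes.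

The forecaster reasoned that a nucleophilic dipole would respond to the height of the empty orbital of the alkene. It expected the ketone carbonyl on C2 to pull electron density out of the double bond and bring that orbital down. It argued that an ester behind a saturated carbon would do almost nothing. The forecaster concluded that the propanoyl member would have the lower barrier. It also guessed the size of the gap.

Energies are given in electronic energy at ωB97M-V/def2-TZVP//B3LYP-D3(BJ)/def2-SVP in the gas phase and a barrier is counted from the separated molecules, unless something else is named. The blind forecast that the propanoyl member would have the lower barrier holds: the barrier in electronic energy above the separated molecules at ωB97M-V/def2-TZVP//B3LYP-D3(BJ)/def2-SVP in the gas phase for the (methoxycarbonyl)methyl member, 16.3 kcal/mol, is higher than that for the propanoyl member, 10.7 kcal/mol. The blind forecast of 5.0 kcal/mol for the gap by which the propanoyl member would lie below the other, both barriers taken in electronic energy above the separated molecules at ωB97M-V/def2-TZVP//B3LYP-D3(BJ)/def2-SVP in the gas phase, came out 0.6 kcal/mol too small, which counts as a hit. In the calculation, the barrier in electronic energy above the separated molecules at ωB97M-V/def2-TZVP//B3LYP-D3(BJ)/def2-SVP in the gas phase of the propanoyl member lies 5.6 kcal/mol below that of the (methoxycarbonyl)methyl member.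

Now look at the transition states, one forming bond at a time. The group stands on C2, and C5-C2 is the bond to ask about. Bond orders are Wiberg bond orders in the IAO basis, at B3LYP-D3(BJ)/def2-SVP. Here the two members are about the same in the C5-C2 distance and the share of its change in bond order that C5-C2 has made, all at the transition state.

Then comes N4-C7, with C7 bonded to C2. The optimised structures have N4-C7 at the transition state of the propanoyl member, 2.04 Å, is shorter than that bond at the transition state of the (methoxycarbonyl)methyl member, 2.17 Å. Along the path, the share of its change in bond order that N4-C7 has made at the transition state of the propanoyl member, 44%, is larger than that at the transition state of the (methoxycarbonyl)methyl member, 35%. Each member also has its own balance to inspect: at the transition state of the (methoxycarbonyl)methyl member, N4-C7 and C5-C2 are about equally far along, and the transition state is early in both members.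

At the end of the step, the reaction energy in electronic energy between the separate, relaxed molecules of the two sides at ωB97M-V/def2-TZVP//B3LYP-D3(BJ)/def2-SVP in the gas phase for the (methoxycarbonyl)methyl member, -39.5 kcal/mol, and that for the propanoyl member, -38.8 kcal/mol, are about the same.

And the N4-C7 distance at the transition state, does it go along with the barrier in this pair?

In this pair the lower barrier in electronic energy above the separated molecules at ωB97M-V/def2-TZVP//B3LYP-D3(BJ)/def2-SVP in the gas phase goes with the shorter N4-C7 distance at the transition state.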